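`C[C@@H:9]1[CH2:8][C:5](c2c(F)c(F)c(F)c(F)c2F)=[N:3]1`

The groups at the reacting atoms can be read off the drawing: C5 carries a pentafluorophenyl group, C9 carries a methyl group and one hydrogen, C8 is a methylene carbon with two hydrogens, and N3 carries no substituent. The reaction as drawn is `C[C@@H:9]1[CH2:8][C:5](c2c(F)c(F)c(F)c(F)c2F)=[N:3]1>>C/[CH:9]=[N:3]/[C:5](c1c(F)c(F)c(F)c(F)c1F)=[CH2:8]`. The step drawn here, read from left to right, is a four-electron ring opening of a 1-azetine.

The reactant `C[C@@H:9]1[CH2:8][C:5](c2c(F)c(F)c(F)c(F)c2F)=[N:3]1` is a four-membered ring of three carbons and one nitrogen. Going round that ring, N3 is double-bonded to C5, C5 is singly bonded to C8, C8 is singly bonded to C9, and C9 is singly bonded back to N3. The product `[CH2:8]=[C:5](/[N:3]=[CH:9]/C)c1c(F)c(F)c(F)c(F)c1F` is an open chain. It begins at the methylene end, C8, which is double-bonded to C5; C5 is singly bonded to N3; N3 is double-bonded to C9; and C9 ends in the methyl group.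

One bond breaks in this step: C8-C9 breaks. No bond forms between atoms that were unconnected in the reactant. Three further bonds change their order as drawn: C8-C5 rises to a double bond, N3-C9 rises to a double bond, and C5-N3 drops to a single bond. The four labelled atoms stay linked throughout, and in the product they form the chain C8, C5, N3, C9.

Of the two carbons that part company, C8 has two hydrogens, and C9 has a hydrogen and the methyl group. C5, the carbon next to C8 in the ring, bears the pentafluorophenyl group on both sides of the arrow, with all five fluorines in place. The ring carbon attached to C5 has two neighbouring carbons, each bearing fluorine. C9 is a stereocentre in the reactant, drawn with a defined configuration. In the product C9 is a doubly bonded carbon with one hydrogen and the methyl group, and the double bond to N3 is drawn with the methyl group and C5 on opposite sides.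

How far a bond has come means the share that it has made of its change in Wiberg bond order between the path's two ends; energies are electronic, at B3LYP-D3(BJ)/def2-SVP, in the gas phase, counted from the minimum at the reactant end of the path. 32.6 kcal/mol up to the saddle point, -5.0 kcal/mol from end to end of the path. The saddle point has C8-C9 at 2.11 Å (bond order 0.57). The breaking bond has come 45% of its way at the saddle point; the 284 steps of its class computed alike show a median of 46%, eight of ten between 44% and 50%: this step lies at the lower edge of that span, within a point of its end. Up to a reaction energy of -6.2 kcal/mol, their median, these steps make up the more downhill half, with saddle points at a median of 45%; the other half at 47%: in this class the bonds have come less far at the saddle points of the more downhill steps; this step is of the less downhill half. Three classes computed alike, in the order of their median reaction energies, each with that median and with the median of how far the bonds have come at its saddle points: 123 steps of the kind a 1,3-dipolar cycloaddition of an azomethine ylide to an alkyne: -67.2 kcal/mol, 21%; 54 steps of the kind a ring closure of an alpha-diazoimine to a 1,2,3-triazole: -22.4 kcal/mol, 20%; this step's own class, 284 steps: -6.2 kcal/mol, 46%. Within 4 points of the median of this step's class: there lie eight of ten or more of its steps, and so much a next step of the class has to allow for; less far the more downhill that next step is.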